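Faced with `C[c:9]1[n:2][n:8][n:1](-c2cccc(OC(F)(F)F)c2)[n:5]1>>C[C:9]#[N+:5][N-:1]c1cccc(OC(F)(F)F)c1.[N:2]#[N:8]`, the forecaster thought first of a five-membered ring opening at two bonds at once. The step drawn here, read from left to right, is a loss of dinitrogen from a 2,5-disubstituted tetrazole to a nitrile imine.

What do the structures show? The ring holds C9, N2, N8, N1 and N5. C9 carries the methyl group, and N1 carries a phenyl ring with a trifluoromethoxy group in the meta position. The bonds that break are C9-N2 and N1-N8. That releases N2 and N8 as dinitrogen, and C9, N5 and N1 remain as a chain.

How high should the climb be? The forecaster reasoned that the stability of the departing dinitrogen would have to pay for turning an aromatic ring into a high-energy dipole. It concluded that the step would need forcing heat. The forecaster expected entropy at a loosening transition state to take only a small part off the climb.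

How long should the two bonds be at the transition state? The forecaster argued that both would have to weaken substantially before the new triple bonds could develop, so it expected both to be long. The forecaster reasoned that the nitrogen-nitrogen bond was intrinsically weaker and that the aryl group would stabilise N1, so it expected N1-N8 to be stretched further than C9-N2.

Where on the path should the saddle point lie? The forecaster judged the ring distortion to be large, but it pictured the products as still unseparated at that point, so it expected the transition state in the middle of the path.

Now the geometry. The intact ring has a C9-N2 distance of 1.36 Å at the reactant end of the path and an N1-N8 distance of 1.33 Å. Next comes a C9-N2 distance of 1.77 Å at the transition state. The forecast of 1.98 Å for C9-N2 was 0.21 Å too long. The optimised structure also has an N1-N8 distance of 2.19 Å. The forecast of 2.10 Å for N1-N8 was 0.09 Å too short, which counts as a hit.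

The bonds can be followed on a second scale. By bond order is meant the Wiberg bond order in the IAO basis, by charge the IAO charge, at B3LYP-D3(BJ)/def2-SVP. The saddle point carries a bond order of 0.54 for C9-N2 at the transition state and a bond order of 0.30 for N1-N8. Two of the ring's other bonds stand at a bond order of 1.91 for C9-N5 and a bond order of 2.52 for N8-N2. C9-N2 has made 59% of its change in bond order, and N1-N8 has made 76% of its change in bond order. On average the two breaking bonds stand at 68% of their change in bond order. The blind forecast that the transition state would be central does not hold: the transition state is late.

And the course of the change? Along the path the bonds change in one stage, with a synchronicity of 0.88 at the transition state. Along the path C9-N2 lags behind N1-N8.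

What of the charges at the two ends of N1-N8? The calculation sets N1 with a charge of 0.15 e at the reactant end of the path against N1 with a charge of -0.18 e at the transition state. Beside these stand N8 with a charge of -0.10 e at the reactant end of the path and N8 with a charge of -0.03 e at the transition state.

How high is the climb? The level is B3LYP-D3(BJ)/def2-TZVP//B3LYP-D3(BJ)/def2-SVP in the gas phase and the energies are given in free energy (low modes after Grimme, 1 M), unless something else is named; a barrier is counted from the minimum at the reactant end of the path. The calculation arrives at a reaction energy in free energy (low modes after Grimme, 1 M) between the minima at the two ends of the path at B3LYP-D3(BJ)/def2-TZVP//B3LYP-D3(BJ)/def2-SVP in the gas phase that comes to 3.0 kcal/mol. Does a surrounding medium move the barrier? Going from the gas phase to a conductor-like polarizable continuum model of acetonitrile at B3LYP-D3(BJ)/def2-SVP, in electronic energy, moves the barrier, counted from the minimum at the reactant end of the path, by 0.9 kcal/mol, which counts as about the same. Going from the gas phase to the SMD (solvation model based on density) continuum model of acetonitrile at B3LYP-D3(BJ)/def2-SVP, in electronic energy, raises the barrier, counted from the minimum at the reactant end of the path, by 1.6 kcal/mol. Last comes the barrier itself, and on the geometries optimised at B3LYP-D3(BJ)/def2-SVP, the saddle point's and those of the minima on both sides, the barrier in free energy (low modes after Grimme, 1 M) above the minimum at the reactant end of the path in the gas phase comes to 33.8 kcal/mol at B3LYP-D3(BJ)/def2-SVP, 40.0 kcal/mol at PBE0-D3(BJ)/def2-TZVP, 40.7 kcal/mol at ωB97X-D/6-311+G(d,p), 44.3 kcal/mol at ωB97X-D/def2-SVP and 30.4 kcal/mol at B3LYP-D3(BJ)/def2-TZVP. The blind forecast of 37.0 kcal/mol for the barrier in free energy (low modes after Grimme, 1 M) above the minimum at the reactant end of the path at B3LYP-D3(BJ)/def2-TZVP//B3LYP-D3(BJ)/def2-SVP in the gas phase was 6.6 kcal/mol too high.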